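What does it cost to pull one hydrogen off this tert-butyl group? I write the step down: `c1c(ccnc1)-c1csc(n1)N([C:6](=[O:2])[O:4][C:3](C)(C)[CH3:7])c1c(cccc1C)C>>Cc1cccc(c1N(c1nc(-c2ccncc2)cs1)[C:6](=[O:4])[OH:2])C.[C:3](=[CH2:7])(C)C`

This is a loss of isobutene from a tert-butyl carbamate.

I read the left side first. C6 is the carbonyl carbon. It holds O2 by a double bond and O4 by a single bond, and it also carries a nitrogen. That nitrogen bears a phenyl ring with two methyl groups and a thiazole ring with a pyridine ring on it. As drawn, those rings keep all their bonds. O4 is joined to C3. C3 carries three methyl carbons. C7 is one of them, and H7 is one of its hydrogens.

Now I count the drawn changes. O2-H7 forms. O4-C3 breaks. C7-H7 breaks. That makes one bond forming and two breaking. C6-O2 becomes a single bond. C6-O4 turns into a double bond. C3-C7 becomes a double bond. On the right, C3 and C7 are the double-bonded carbons of isobutene, and C6 sits in a carbamic acid group.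

So I have four questions. How far apart are O4 and C3 in the transition structure? Where does H7 stand between C7 and O2? How much double-bond character do C6-O4 and C3-C7 carry there? How high is that saddle point?

I begin with distances. For the two breaking bonds I note O4-C3 measuring 1.47 Å at the start of the path and a C7-H7 distance of 1.09 Å at the reactant end of the path. The saddle point shows lengths of 1.41 Å for O2-H7 and 2.20 Å for O4-C3 and 1.25 Å for C7-H7. For the forming bond I set beside this an O2-H7 distance of 0.98 Å at the end of the path.

Distances alone do not satisfy me. I want a second measure of the same bonds, and the Wiberg bond orders come from GFN2-xTB. I write down an O4-C3 bond order of 0.19 at the saddle, a C7-H7 bond order of 0.54 and an O2-H7 bond order of 0.27.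

Now C6. Around this carbon I find a C6-O2 bond order of 1.40 and a C6-O4 bond order of 1.45. One more bond remains, and it carries a C3-C7 bond order of 1.36.

That gives me the structure. I turn to its height, and here gas-phase free energy (1 atm, 298 K, low modes after Grimme) is meant, measured from the minimum on the reactant side. A neural network potential named OrbMol v2 yielded energies and geometries. The potential was trained to match ωB97M-V/def2-TZVPD. Electronic energies were corrected by a small network taught on related steps at the potential's target DFT level.

How high, then? This step carries a barrier that comes to 35.8 kcal/mol. The path started from one starting conformer.

One question is left: what is the balance of the step? I note an 8.2 kcal/mol reaction energy from start to end of the path, with the products still together as one complex. The correction enters the electronic energy only, and the thermal terms are the potential's own.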